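Start with what the drawing can tell: `N#Cc1ccc([N:3]=[N+:5]=[N-:8])cc1.CS[C:1]#[C:7]C>>CS[c:1]1[n:8][n:5][n:3](-c2ccc(C#N)cc2)[c:7]1C`. On the alkyne, C1 bears the methylthio group and C7 bears the methyl group. On the azide, N3 carries the aryl ring with its para cyano group, N5 is the central nitrogen and N8 is the terminal one. Two bonds must form, N3-C7 and N8-C1. The product holds a five-membered ring of three nitrogens and two carbons.

As drawn, from left to right, this step is a 1,3-dipolar cycloaddition of an azide to an alkyne.

What has to be known? Two things: how high the climb is, and how much energy the step releases. The forecaster reasoned that the methylthio group would make C7 the more nucleophilic end of the alkyne. It reasoned that the cyano group would make N8 the most electrophilic site. The forecaster concluded that C7 with N8 would be the preferred pairing. It expected the drawn pairing to cost some barrier. The forecaster reasoned that turning a triple bond and an azide into a ring with two new sigma bonds should release a great deal of energy. It thought that conjugation in the aryl azide and the groups on the alkyne would trim that release slightly.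

Which energy is meant by a barrier, though? Unless something else is named, an energy here is an electronic energy at ωB97M-V/def2-TZVP on geometries from B3LYP-D3(BJ)/def2-SVP in the gas phase and a barrier is counted from the separated molecules. On that convention the calculation finds a 19.8 kcal/mol barrier in electronic energy above the separated molecules at ωB97M-V/def2-TZVP//B3LYP-D3(BJ)/def2-SVP in the gas phase. The blind forecast of 27.0 kcal/mol for the barrier in electronic energy above the separated molecules at ωB97M-V/def2-TZVP//B3LYP-D3(BJ)/def2-SVP in the gas phase lies 7.2 kcal/mol over the calculated value.

A bare electronic energy leaves the vibrations out, so what do they do to the number? Zero-point energy is the first thing to ask about: going from electronic energy to electronic energy with zero-point energy at B3LYP-D3(BJ)/def2-SVP in the gas phase moves the barrier, counted from the separated molecules, by 0.7 kcal/mol: the two values count as about the same. Enthalpy comes next, with a 20.1 kcal/mol barrier in enthalpy above the separated molecules at ωB97M-V/def2-TZVP//B3LYP-D3(BJ)/def2-SVP in the gas phase.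

And free energy? Here the saddle point stands at a 34.2 kcal/mol barrier in free energy (harmonic, 1 atm) above the separated molecules at ωB97M-V/def2-TZVP//B3LYP-D3(BJ)/def2-SVP in the gas phase. Going from electronic energy to free energy (harmonic, 1 atm) at B3LYP-D3(BJ)/def2-SVP in the gas phase raises the barrier, counted from the separated molecules, by 14.4 kcal/mol.

Can the harmonic picture be trusted for the soft vibrations? The treatment of low modes after Grimme gives each vibration an entropy between that of a harmonic oscillator and that of a free rotor, closer to the rotor the softer the vibration, while zero-point energy and enthalpy stay harmonic. With it the figure reads as a 34.8 kcal/mol barrier in free energy (low modes after Grimme, 1 atm) above the separated molecules at ωB97M-V/def2-TZVP//B3LYP-D3(BJ)/def2-SVP in the gas phase.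

What does the choice of standard state do? The harmonic treatment then gives a 32.4 kcal/mol barrier in free energy (harmonic, 1 M) above the separated molecules at ωB97M-V/def2-TZVP//B3LYP-D3(BJ)/def2-SVP in the gas phase. The low-mode treatment gives a 32.9 kcal/mol barrier in free energy (low modes after Grimme, 1 M) above the separated molecules at ωB97M-V/def2-TZVP//B3LYP-D3(BJ)/def2-SVP in the gas phase.

Where does the step lead? The path yields a -59.8 kcal/mol reaction energy in electronic energy between the minima at the two ends of the path at B3LYP-D3(BJ)/def2-SVP in the gas phase. Its ends also carry a -62.7 kcal/mol reaction energy in electronic energy between the minima at the two ends of the path at ωB97M-V/def2-TZVP//B3LYP-D3(BJ)/def2-SVP in the gas phase. A further figure is a -69.2 kcal/mol reaction energy in electronic energy between the separate, relaxed molecules of the two sides at ωB97M-V/def2-TZVP//B3LYP-D3(BJ)/def2-SVP in the gas phase. The blind forecast of -61.0 kcal/mol for the reaction energy in electronic energy between the separate, relaxed molecules of the two sides at ωB97M-V/def2-TZVP//B3LYP-D3(BJ)/def2-SVP in the gas phase lies 8.2 kcal/mol over the calculated value.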